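`CC[C@H:3]([SiH3:1])[C:5](C)=[O:4]`

A: Si1-O4 forms and Si1-C3 breaks in the step `CC[C@H:3]([SiH3:1])[C:5](C)=[O:4]>>CC/[CH:3]=[C:5](\C)[O:4][SiH3:1]`.

B: Take the drawing atom by atom. What carries what on the left?

A: C3 bears the silyl group, an ethyl group and one hydrogen, and it is joined to C5. C5 holds a methyl group and is double-bonded to O4. Si1 carries three hydrogens.

B: And on the right?

A: Si1 is bonded to O4, with its three hydrogens still in place. C3 and C5 share a double bond, C3 keeps its ethyl group and its hydrogen, and C5 keeps its methyl group. C3 is drawn as a stereocentre on the left and as a doubly bonded carbon on the right.

B: So Si1-C3 breaks, Si1-O4 forms, C3-C5 rises to a double bond and C5-O4 drops to a single bond. C3 and O4 are both joined to C5.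

A: The step drawn here, read from left to right, is a 1,3-shift of a silyl group from carbon to oxygen.

B: Then the open matters are where the transition state stands, and how high. Which conventions do the numbers go by?

A: What follows is electronic energy at B3LYP-D3(BJ)/def2-SVP in the gas phase wherever nothing else is named, with each barrier counted from the minimum at the reactant end of the path. Also, by bond order is meant the Wiberg bond order in the IAO basis.

B: Where does the transition state lie?

A: The transition state comes at 58% of the stretch of the path in which the bonds change.

B: How far have the two bonds Si1-O4 and Si1-C3 changed at that point, on bond order?

A: The two forming and breaking bonds have made 55% of their change in bond order at the transition state, on average: by that measure (under 40% early, over 60% late) it is central; where it lies on the way, in per cent of the stretch, is another measure. Along the path the bonds change in one stage.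

B: Look at Si1 at the transition state. How high does it stand, and how far is Si1 from O4 and from C3?

A: At 58% of the stretch of the path in which the bonds change the electronic energy at B3LYP-D3(BJ)/def2-SVP in the gas phase is 28.0 kcal/mol above the minimum at the reactant end of the path, with Si1-O4 at 1.92 Å (bond order 0.45), Si1-C3 at 2.24 Å (0.41).

B: And the barrier that goes with it?

A: The climb comes out as a barrier of 28.0 kcal/mol in electronic energy above the minimum at the reactant end of the path at B3LYP-D3(BJ)/def2-SVP in the gas phase. Right beside it stands a barrier of 24.3 kcal/mol in electronic energy above the minimum at the reactant end of the path at ωB97M-V/def2-TZVP//B3LYP-D3(BJ)/def2-SVP in the gas phase.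

B: Now the far side of the transition state. What has become of Si1-O4 and Si1-C3?

A: At 98% of the stretch of the path in which the bonds change the electronic energy at B3LYP-D3(BJ)/def2-SVP in the gas phase is 7.9 kcal/mol above the minimum at the reactant end of the path, with Si1-O4 at 1.72 Å (bond order 0.75), Si1-C3 at 2.66 Å (0.05). The point at 98% of that stretch is not the path's end: its energy stands 16.3 kcal/mol above the minimum at the product end of the path. The calculation gives a reaction energy of -8.4 kcal/mol in electronic energy between the minima at the two ends of the path at B3LYP-D3(BJ)/def2-SVP in the gas phase.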